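`C=C[N:5]=[N+:6]=[N-:8].FC(F)(F)C[C:3]#[CH:2]>>C=C[n:5]1[n:6][n:8][cH:2][c:3]1CC(F)(F)F`

`C=C[N:5]=[N+:6]=[N-:8].c1cncc(C[C:3]#[CH:2])c1>>C=C[n:5]1[n:6][n:8][cH:2][c:3]1Cc1cccnc1`

As drawn, from left to right, either reaction is a 1,3-dipolar cycloaddition of an azide to an alkyne.

One group separates these two drawings: the trifluoromethyl member carries a trifluoromethyl group where the 3-pyridyl member carries a 3-pyridyl group. The azide partner is the same in both, a vinyl azide with the vinyl group on N5 and the nitrogen chain running N5, N6, N8. As drawn, N6 bears the formal plus charge and N8 the formal minus charge. The other partner in each case is a terminal alkyne. C2 is the alkyne carbon that bears hydrogen, and C3 is the alkyne carbon that bears a methylene. The changed group hangs on that methylene, so it sits on no reacting atom but on an atom next to C3; the methylene stands between them. Two bonds form in both reactions, N5-C3 and N8-C2, and none breaks as drawn. The carbon-carbon triple bond ends up inside the new ring. Each product is a triazole, a five-membered ring of three nitrogens and two carbons. The vinyl group stays on N5, C3 keeps the methylene with its group, and C2 keeps its hydrogen.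

Two barriers that lie 1.0 kcal/mol or less apart count as too close to call; electronic energy and the gas phase apply to every barrier here; the two barriers have the same kind of zero: the separated molecules; one set of geometries, from B3LYP-D3(BJ)/def2-SVP, serves both levels.

At B3LYP-D3(BJ)/def2-SVP the calculation gives 13.9 kcal/mol for the trifluoromethyl member and 12.0 kcal/mol for the 3-pyridyl member; between the two lies a gap of 1.9 kcal/mol, the 3-pyridyl member being the lower.

For the trifluoromethyl member the barrier at ωB97M-V/def2-TZVP is 20.2 kcal/mol, for the 3-pyridyl member it is 18.7 kcal/mol; between the two lies a gap of 1.5 kcal/mol, the 3-pyridyl member being the lower.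

From B3LYP-D3(BJ)/def2-SVP to ωB97M-V/def2-TZVP the trifluoromethyl member's barrier moves by +6.3 kcal/mol and the 3-pyridyl member's by +6.7 kcal/mol: the gap (the 3-pyridyl member's barrier less the trifluoromethyl member's) goes from -1.9 kcal/mol to -1.5 kcal/mol and so moves by 0.4 kcal/mol.

Across 420 counted pairs of 327 reactions in this class, by size, the median move is 6.0 kcal/mol for a barrier and 0.4 kcal/mol for a gap, and eight gaps of ten move by 0.7 kcal/mol or less; of the 226 pairs whose gap is called at B3LYP-D3(BJ)/def2-SVP, the order at ωB97M-V/def2-TZVP is the same in 192, the reverse in 1 and too close to call in 33; this pair is among those counted.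

Where a further pair of the class comes in, carry the gap over from B3LYP-D3(BJ)/def2-SVP to ωB97M-V/def2-TZVP unchanged and allow 0.7 kcal/mol, which covers eight cases of ten; against a gap's 0.4 kcal/mol, a barrier's own median move is 6.0 kcal/mol: twice as much or more; what is counted is what the change of level does to a pair's gap, not the error of either level.

The gap of this pair moves by 0.4 kcal/mol, which lies within the 0.7 kcal/mol that covers eight cases of ten; and the order stands: the lower barrier is the 3-pyridyl member's at B3LYP-D3(BJ)/def2-SVP and at ωB97M-V/def2-TZVP.

How often such an estimate holds was counted on some computed cases of the class; for further cases it may hold less often.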